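Looking at `COC(=O)[N-:8]/[N+:2](C)=[N:7]/C.FC(F)(F)[C:3]#[CH:5]>>COC(=O)[N:8]1[N:2](C)[N:7](C)[CH:5]=[C:3]1C(F)(F)F`, which bonds have to be made and broken, and what barrier does this step have?

Two bonds have to be made, N7-C5 and N8-C3, and no bond has to break outright. As drawn, from left to right, this step is a 1,3-dipolar cycloaddition of an azimine to an alkyne. Let us take the two molecules in turn, starting with `C/[N:7]=[N+:2](\C)[N-:8]C(=O)OC`. It holds an open chain of three nitrogens, N8, N2 and N7. N8, at one end of the chain, carries a formal negative charge and a methoxycarbonyl group. N2, in the middle, carries a formal positive charge and a methyl group. N7, at the other end, carries a methyl group of its own and is joined to N2 by a double bond, while N8 is joined to N2 by a single bond as drawn.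

The second molecule, `[CH:5]#[C:3]C(F)(F)F`, holds the carbon-carbon triple bond C5-C3. C3 carries the trifluoromethyl group, and C5, the open end of the alkyne, carries a hydrogen atom.

Now pair the ends of the two chains. N7 bonds to C5, the carbon with the hydrogen atom, and N8 bonds to C3, the carbon with the trifluoromethyl group. At the saddle point the reacting atoms N8, N2, N7, C5 and C3 form a ring of five atoms. N7-N2 drops to a single bond, and C5-C3 becomes a double bond.

The product, `COC(=O)[N:8]1[C:3](C(F)(F)F)=[CH:5][N:7](C)[N:2]1C`, is drawn with no formal charges. What is new in it is a five-membered ring of three nitrogens and two carbons, closed by the new bonds at C5 and C3; each ring atom still bears the group it brought along.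

The geometries come from B3LYP-D3(BJ)/def2-SVP; the barriers, electronic energies in the gas phase, count from the separated molecules. -7.9 kcal/mol: by so much this step's barrier moves from B3LYP/def2-SVP, 11.7 kcal/mol, to B3LYP-D3(BJ)/def2-SVP, 3.8 kcal/mol. Over 255 steps of the class, computed alike, that change has a median of -8.8 kcal/mol; its middle eight tenths run from -10.2 kcal/mol to -7.4 kcal/mol: this step lies inside that span. A next step of this class computed alike: its barrier at B3LYP/def2-SVP plus the class's median, give or take 1.4 kcal/mol, is what to expect at B3LYP-D3(BJ)/def2-SVP: it held in eight of ten or more of these steps. For this step the sum is 2.9 kcal/mol and the barrier at B3LYP-D3(BJ)/def2-SVP 3.8 kcal/mol: 0.9 kcal/mol apart, within the allowance. This step's barrier is better taken from ωB97M-V/def2-TZVP, which on the same geometries gives 10.8 kcal/mol.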